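Structures first. `COC(=O)[CH:4]=[N+:1]=[N-:9].CCN=[C:6]=[S:8]>>CC/N=[C:6]1/[C@@H:4](C(=O)OC)[N:1]=[N:9][S:8]1`

C4 carries one hydrogen and the ester group, and it is bonded to N1. N1 bears the formal positive charge. N9, at the end of the chain, bears the formal negative charge. C6 is bonded to S8 and to the nitrogen that bears the ethyl group. S8 has no other neighbour. In the product, C4 still holds its hydrogen and its ester group, and the ethyl-bearing nitrogen stays outside the ring.

Now the changes. C4-C6 forms. N9-S8 forms. C4-N1 drops to a single bond. C6-S8 drops to a single bond. The product holds a ring of five atoms: C4, N1, N9, S8 and C6. Its formal charges are gone.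

The step drawn here, read from left to right, is a 1,3-dipolar cycloaddition of a diazo compound to an isothiocyanate.

I have three questions. How high is the barrier of this step? Is that a single number, or does it change when the level changes on the same geometries? And where does the step end?

I fix my reference before I touch any energy. What follows is electronic energy at ωB97M-V/def2-TZVP on geometries from B3LYP-D3(BJ)/def2-SVP in the gas phase, with each barrier counted from the separated molecules, wherever nothing else is named. For this saddle point the calculation gives a barrier of 25.0 kcal/mol in electronic energy above the separated molecules at ωB97M-V/def2-TZVP//B3LYP-D3(BJ)/def2-SVP in the gas phase.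

Now the second question. I keep the geometries and change the level alone. The barrier in electronic energy above the separated molecules in the gas phase, always with the saddle point and the minima on both sides as optimised at B3LYP-D3(BJ)/def2-SVP, comes to 22.9 kcal/mol at B3LYP-D3(BJ)/def2-SVP, 28.8 kcal/mol at B3LYP/6-31G(d), 20.9 kcal/mol at B3LYP-D3(BJ)/6-31G(d), 28.9 kcal/mol at ωB97X-D/def2-TZVP and 25.0 kcal/mol at ωB97M-V/def2-TZVP.

I take the shifts one at a time, each counted from the level of the geometries. In electronic energy in the gas phase, the change from B3LYP-D3(BJ)/def2-SVP to B3LYP/6-31G(d)//B3LYP-D3(BJ)/def2-SVP raises the barrier, counted from the separated molecules, by 5.9 kcal/mol. I go on to the next one. In electronic energy in the gas phase, the change from B3LYP-D3(BJ)/def2-SVP to B3LYP-D3(BJ)/6-31G(d)//B3LYP-D3(BJ)/def2-SVP lowers the barrier, counted from the separated molecules, by 2.0 kcal/mol. I write down the third. In electronic energy in the gas phase, the change from B3LYP-D3(BJ)/def2-SVP to ωB97X-D/def2-TZVP//B3LYP-D3(BJ)/def2-SVP raises the barrier, counted from the separated molecules, by 6.0 kcal/mol.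

That leaves the last question: where does the step lead? The step has a reaction energy that comes to 2.9 kcal/mol in electronic energy between the minima at the two ends of the path at ωB97M-V/def2-TZVP//B3LYP-D3(BJ)/def2-SVP in the gas phase. It also has a reaction energy that comes to 10.8 kcal/mol in electronic energy between the minima at the two ends of the path at B3LYP-D3(BJ)/def2-SVP in the gas phase.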